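Two bonds concern us on the board, in `C(CCNC(=O)c1c[n:5]c2c(c1O)cccc2F)CCCCC.c1c(F)ccc([CH2:3][Br:8])c1>>O=C(c1c[n+:5](c2c(cccc2F)c1O)[CH2:3]c1ccc(cc1)F)NCCCCCCCC.[Br-:8]`: N5-C3 forms and C3-Br8 breaks. As drawn, the step is a displacement of halide from an alkyl halide by the ring nitrogen of a pyridine-type heteroarene.

Let us read the partners slowly. The substrate has two fused six-membered rings. N5 sits in one of them, with two neighbours: a ring carbon bearing hydrogen and a fusion carbon. Beyond the ring carbon stands the carbon that carries the amide group with its octyl chain, and next to that comes the carbon with the hydroxyl group. Beyond the fusion carbon stands a carbon with fluorine. On the other partner, C3 is a methylene carbon holding Br8 and a benzene ring, and that ring has fluorine para to C3. In the product, N5 bears C3 and a formal positive charge, and Br8 is a bromide anion.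

So we have questions for the board. What are the two bonds on the two sides of the arrow? We write down C3-Br8 at 1.96 Å at the reactant end and N5-C3 at 1.53 Å in the path's last minimum.

Now the saddle point. How far apart are the three reacting atoms, and how close to a straight line do they stand? The optimised structure has lengths of 1.91 Å for N5-C3 and 2.68 Å for C3-Br8 in the transition structure, with an angle N5-C3-Br8 of 168° at the saddle.

How much bond is there in each of the two? Here Wiberg bond orders and charges were taken from GFN2-xTB. We find N5-C3 with a bond order of 0.44 at the transition state and C3-Br8 with a bond order of 0.36.

Which partner gives electrons? The substrate has given up charge at the saddle point, and the fluorobenzyl bromide has taken up charge at the transition state.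

That leaves the height of this step. The source of the structures and energies is OrbMol v2, which is a neural network potential. For our energies, gas-phase free energy (low modes after Grimme, 1 atm and 298 K) is meant, measured from the isolated molecules, save where noted. The calculation yields a barrier of 37.9 kcal/mol. The path was followed from a single initial conformer. The potential stands in for ωB97M-V with def2-TZVPD.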